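In `COC(=O)[N-:2][N+:1](C)=[CH2:9]`, N1 bears a methyl group and N2 a methoxycarbonyl group, joined to N2 through its carbonyl carbon, while C9 is a methylene end with two hydrogens, doubly bonded to N1. N1 carries the formal positive charge and N2, its direct neighbour, the formal negative charge. In `C[C:7]#[C:4]c1ccco1`, C4 and C7 are the two carbons of a triple bond; C7 bears a methyl group and C4 a furan ring, attached through the ring carbon next to the furan oxygen, and neither C4 nor C7 carries hydrogen. The product side is `COC(=O)[N:2]1[N:1](C)[CH2:9][C:4](c2ccco2)=[C:7]1C`. As drawn, from left to right, this step is a 1,3-dipolar cycloaddition of an azomethine imine to an alkyne. Two new bonds appear on the product side. C9-C4 forms between the methylene end and the alkyne carbon bearing the furan ring. N2-C7 forms between the negatively charged nitrogen and the alkyne carbon bearing the methyl group. The product contains a new five-membered ring of two adjacent nitrogen atoms and three carbon atoms. Of the bonds drawn on the reactant side, none is lost outright. C9-N1 drops to a single bond, and C4-C7, a triple bond in the alkyne, is a double bond in the product. N1 and N2 carry no formal charge in the product, where C9 is a ring methylene between N1 and C4. Reaction energies are differences between the separate, relaxed molecules of the two sides; the two levels differ in how the energy is computed, not in the structures: the geometries are those of B3LYP-D3(BJ)/def2-SVP; electronic energies in the gas phase are used throughout. The reaction energy of this step is -64.3 kcal/mol at M06-2X/def2-TZVP, -68.1 kcal/mol at ωB97M-V/def2-TZVP: the reaction energy shifts by -3.8 kcal/mol. Over 448 counted steps of this class, the shift has its median at -3.5 kcal/mol; -4.1 kcal/mol to -2.6 kcal/mol holds eight of ten; this step is among those counted and lies inside that span. Given a further step of the class, its reaction energy at M06-2X/def2-TZVP less 3.5 kcal/mol stands for the one at ωB97M-V/def2-TZVP; 0.9 kcal/mol is the margin, as far as that span reaches from the median; that margin is on the change of level alone. For this step the rule yields -64.3 kcal/mol less 3.5 kcal/mol, that is -67.8 kcal/mol; the calculation at ωB97M-V/def2-TZVP has -68.1 kcal/mol; the difference, 0.3 kcal/mol, is inside the margin; without the median shift the two values lie 3.8 kcal/mol apart.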